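`CC(C)/[CH:6]=[S+:7]/[O-:8].COC(=O)[CH:4]=[CH2:3]`

Let us start with the two structures on the board. In the left-hand molecule, C6 carries an isopropyl group and a hydrogen and is double-bonded to S7, and S7 carries O8, with a formal plus charge on S7 and a formal minus charge on O8. In the partner, C4 carries the ester group and C3 is a bare methylene end. We write the step as `CC(C)/[CH:6]=[S+:7]/[O-:8].COC(=O)[CH:4]=[CH2:3]>>COC(=O)[C@@H:4]1[O:8][S:7][C@H:6](C(C)C)[CH2:3]1`.

As drawn, from left to right, this step is a 1,3-dipolar cycloaddition of a sulfine (a thiocarbonyl oxide) to an alkene.

Two bonds form, C6-C3 and O8-C4, and C3-C4 and C6-S7 each drop to a single bond. The drawn product holds a five-membered ring of C3, C4, O8, S7 and C6. At the saddle point the reacting atoms form a ring of five atoms, and the shape is endo, with the ester carbonyl group s-cis to the C3-C4 double bond. We have that saddle point and the minima on both sides optimised at B3LYP-D3(BJ)/def2-SVP, and every other level is a single point on those geometries. How high is the barrier at each level? What reaction energy does each level give? And by how much does each level differ from the geometry's own?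

Unless something else is named, an energy here is an electronic energy at B3LYP-D3(BJ)/def2-SVP in the gas phase, and a barrier is counted from the separated molecules. For the step itself, the calculation gives a barrier of 3.0 kcal/mol in electronic energy above the separated molecules at B3LYP-D3(BJ)/def2-SVP in the gas phase. Our opening single point carries a barrier of 12.6 kcal/mol in electronic energy above the separated molecules at B3LYP-D3(BJ)/def2-TZVP//B3LYP-D3(BJ)/def2-SVP in the gas phase. Then comes a barrier of 2.3 kcal/mol in electronic energy above the separated molecules at PBE0-D3(BJ)/def2-SVP//B3LYP-D3(BJ)/def2-SVP in the gas phase. Of the next two single points, one carries a barrier of 9.4 kcal/mol in electronic energy above the separated molecules at M06-2X/6-311+G(d,p)//B3LYP-D3(BJ)/def2-SVP in the gas phase. The other carries a barrier of 14.6 kcal/mol in electronic energy above the separated molecules at M06-2X/def2-TZVP//B3LYP-D3(BJ)/def2-SVP in the gas phase. Our final single point brings a barrier of 17.8 kcal/mol in electronic energy above the separated molecules at ωB97X-D/def2-TZVP//B3LYP-D3(BJ)/def2-SVP in the gas phase.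

Now we turn to the product side of the board. We begin with a reaction energy in electronic energy between the separate, relaxed molecules of the two sides at B3LYP-D3(BJ)/def2-SVP in the gas phase that comes to -42.5 kcal/mol. The single points, in the same order, bring a reaction energy in electronic energy between the separate, relaxed molecules of the two sides at B3LYP-D3(BJ)/def2-TZVP//B3LYP-D3(BJ)/def2-SVP in the gas phase that comes to -23.5 kcal/mol and a reaction energy in electronic energy between the separate, relaxed molecules of the two sides at PBE0-D3(BJ)/def2-SVP//B3LYP-D3(BJ)/def2-SVP in the gas phase that comes to -49.8 kcal/mol. Then we write down a reaction energy in electronic energy between the separate, relaxed molecules of the two sides at M06-2X/6-311+G(d,p)//B3LYP-D3(BJ)/def2-SVP in the gas phase that comes to -44.4 kcal/mol and a reaction energy in electronic energy between the separate, relaxed molecules of the two sides at M06-2X/def2-TZVP//B3LYP-D3(BJ)/def2-SVP in the gas phase that comes to -34.1 kcal/mol. The final entry is a reaction energy in electronic energy between the separate, relaxed molecules of the two sides at ωB97X-D/def2-TZVP//B3LYP-D3(BJ)/def2-SVP in the gas phase that comes to -29.4 kcal/mol.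

Back to the barrier, and to each level set against the geometry's own. Going from B3LYP-D3(BJ)/def2-SVP to B3LYP-D3(BJ)/def2-TZVP//B3LYP-D3(BJ)/def2-SVP, in electronic energy in the gas phase, raises the barrier, counted from the separated molecules, by 9.5 kcal/mol. Then, going from B3LYP-D3(BJ)/def2-SVP to PBE0-D3(BJ)/def2-SVP//B3LYP-D3(BJ)/def2-SVP, in electronic energy in the gas phase, moves the barrier, counted from the separated molecules, by 0.7 kcal/mol, which counts as about the same. On the next line, going from B3LYP-D3(BJ)/def2-SVP to M06-2X/6-311+G(d,p)//B3LYP-D3(BJ)/def2-SVP, in electronic energy in the gas phase, raises the barrier, counted from the separated molecules, by 6.4 kcal/mol. Beneath it, going from B3LYP-D3(BJ)/def2-SVP to M06-2X/def2-TZVP//B3LYP-D3(BJ)/def2-SVP, in electronic energy in the gas phase, raises the barrier, counted from the separated molecules, by 11.5 kcal/mol. And at the foot of the board, going from B3LYP-D3(BJ)/def2-SVP to ωB97X-D/def2-TZVP//B3LYP-D3(BJ)/def2-SVP, in electronic energy in the gas phase, raises the barrier, counted from the separated molecules, by 14.8 kcal/mol.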